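`C1CC1/[CH:3]=[S+:2]/[O-:7].C[C:9]#[C:8]Br>>C[C:9]1=[C:8](Br)[C@@H:3](C2CC2)[S:2][O:7]1`

`C1CC1/[CH:3]=[S+:2]/[O-:7].C[C:9]#[C:8]c1ccoc1>>C[C:9]1=[C:8](c2ccoc2)[C@@H:3](C2CC2)[S:2][O:7]1`

Each of the two reactions drawn here, read from left to right, is a 1,3-dipolar cycloaddition of a sulfine (a thiocarbonyl oxide) to an alkyne.

Same in both: the sulfine. Its C3 carries a cyclopropyl ring and one hydrogen and is double-bonded to S2, and S2 carries O7, drawn with a positive charge on S2 and a negative one on O7. Same too: the alkyne's triple bond between C8 and C9, with a methyl group on C9. Two bonds form in both reactions, C3-C8 and O7-C9, tying the two ends of the sulfine, C3 and O7, to the two alkyne carbons. Nothing breaks outright in the drawing. C3-S2 drops to a single bond, and C8-C9 drops to a double bond.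

The one change is the group on C8, an atom that gains a bond: in the bromo member it's a bromine atom, in the 3-furyl member a furan ring joined to C8 through one of its carbons. Each product is an uncharged ring of five atoms, running C3, S2, O7, C9, C8. Note for later: the varied group stays on C8 there, the methyl group on C9, and the cyclopropyl ring and hydrogen on C3, now a stereocentre as drawn.

No lower barrier is named where the two lie within 1.0 kcal/mol; all barriers here are electronic energies in the gas phase; the energies at both levels rest on the geometries optimised at B3LYP-D3(BJ)/def2-SVP; for either member a barrier is the height above the separated molecules.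

At B3LYP-D3(BJ)/def2-SVP the calculation gives 10.5 kcal/mol for the bromo member and 12.0 kcal/mol for the 3-furyl member; between the two lies a gap of 1.5 kcal/mol, the bromo member being the lower.

At B3LYP-D3(BJ)/def2-TZVP one finds a barrier of 17.9 kcal/mol for the bromo member and of 20.3 kcal/mol for the 3-furyl member; between the two lies a gap of 2.4 kcal/mol, the bromo member being the lower.

With the change of level the bromo member's barrier moves by +7.4 kcal/mol and the 3-furyl member's by +8.3 kcal/mol; with its sign, as the 3-furyl member's barrier less the bromo member's, the gap reads +1.5 kcal/mol and then +2.4 kcal/mol: a move of 0.9 kcal/mol.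

Across 562 counted pairs of 457 reactions in this class, the median size of a barrier's move is 8.1 kcal/mol, that of a gap's move 0.6 kcal/mol; 1.0 kcal/mol or less holds for eight of ten gaps; counted over the 276 pairs whose gap is called at B3LYP-D3(BJ)/def2-SVP: the same order at B3LYP-D3(BJ)/def2-TZVP in 217, the other order in none, too close to call in 59; this pair is among those counted.

When a further pair of the class is taken up, the gap at B3LYP-D3(BJ)/def2-SVP stands for the gap at B3LYP-D3(BJ)/def2-TZVP, give or take 1.0 kcal/mol in eight cases of ten; a barrier by itself moves by 8.1 kcal/mol in the median, at least twice as far as a gap (0.6 kcal/mol); none of these numbers says how accurate either level is.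

For this pair the gap's move is 0.9 kcal/mol: within the 1.0 kcal/mol of eight in ten; and the order stands: the lower barrier is the bromo member's at B3LYP-D3(BJ)/def2-SVP and at B3LYP-D3(BJ)/def2-TZVP.

How often such an estimate holds was counted on some computed cases of the class; for further cases it may hold less often.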